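`O=C[C@H]1[C@H](c2ccccc2)[C@@H:6]2[CH:3]=[CH:1][C@H:9]1[C:5](=O)[O:7]2`

What stays the same in both reactions is the bridged lactone frame, with its formyl group on the ring carbon bonded to C9, and the way that frame comes apart. We draw the phenyl member on the board: `O=C[C@H]1[C@H](c2ccccc2)[C@@H:6]2[CH:3]=[CH:1][C@H:9]1[C:5](=O)[O:7]2>>O=[C:5]=[O:7].O=C[C@H]1[C@H](c2ccccc2)[CH:6]=[CH:3][CH:1]=[CH:9]1`. C9-C5 breaks and C6-O7 breaks, and carbon dioxide leaves, carrying C5 and O7 with it as C5-O7 rises to a double bond. In the six-membered ring that remains, C3-C6 and C9-C1 rise to double bonds and C1-C3 drops to a single bond. Beside it we write the reactant of the chloro member: `O=C[C@H]1[C@H](Cl)[C@@H]2C=C[C@H]1C(=O)O2`.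

The one change is on the ring carbon bonded to C6, where a chlorine atom stands in place of the phenyl group. That carbon neither gains nor loses a bond itself. It sits next to C6, an atom that loses a bond, and the carbon bearing the formyl group lies between it and C9. So we have questions to put. How high is the barrier in each member? What happens at C6-O7, the breaking bond nearest to the change? And what happens at C9-C5, on the other side of the frame?

The setting, unless another is named: electronic energy, ωB97M-V/def2-TZVP//B3LYP-D3(BJ)/def2-SVP, the gas phase, with a barrier measured from the reactant at its lowest located minimum. Turning to the climb itself, going from the phenyl member to the chloro member raises the barrier in electronic energy above the reactant at its lowest located minimum at ωB97M-V/def2-TZVP//B3LYP-D3(BJ)/def2-SVP in the gas phase by 1.1 kcal/mol, from 37.6 kcal/mol to 38.7 kcal/mol.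

Now we look at the two transition states. By bond order is meant the Wiberg bond order in the IAO basis, by charge the IAO charge, at B3LYP-D3(BJ)/def2-SVP. We take C6-O7 and set it beside C9-C5 in the phenyl member, where C6-O7 is further along than C9-C5 at the transition state of the phenyl member. We ask the same of the other group, and at the transition state of the chloro member, C6-O7 is further along than C9-C5. Where on the path do these saddle points stand? The transition state is central in both members. How far have the breaking bonds come, what charges do C9, C6, O7 and C5 carry, and how evenly do the bonds change? The two members are about the same in the mean share of their change in bond order that the two breaking bonds have made, the charge on C9, the charge on C6, the charge on O7, the charge on C5 and the synchronicity, all at the transition state.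

At the end of the step stand carbon dioxide and the cyclohexadiene, `O=C[C@@H]1C=CC=C[C@H]1c1ccccc1` for the phenyl member and `O=C[C@@H]1C=CC=C[C@H]1Cl` for the chloro member. The reaction energy in electronic energy between the separate, relaxed molecules of the two sides at ωB97M-V/def2-TZVP//B3LYP-D3(BJ)/def2-SVP in the gas phase for the phenyl member, -3.0 kcal/mol, is higher than that for the chloro member, -4.3 kcal/mol.

We take one last look at the two barriers: the barrier in electronic energy above the reactant at its lowest located minimum at B3LYP-D3(BJ)/def2-SVP in the gas phase for the phenyl member, 30.5 kcal/mol, and that for the chloro member, 31.5 kcal/mol, are about the same.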